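`C[C:4](O)([C:5](N)=[CH2:2])[NH2:1]`

A: Look at the groups first. C4 carries a methyl group, a hydroxyl group and the amino group N1. Next to it stands C5, which carries a second amino group and the double bond to the methylene end C2. The reaction as drawn is `C[C:4](O)([C:5](N)=[CH2:2])[NH2:1]>>C[C:4]1(O)[CH2:2][C:5]1(N)[NH2:1]`.

B: What has to change?

A: C4-C2 forms, C5-N1 forms and C4-N1 breaks, while C5-C2 drops to a single bond. The product is drawn with a three-membered carbon ring, and both amino groups sit on one carbon of it.

B: What would one expect from the structures alone?

A: The forecaster reasoned that an amino shift coupled with closing the ring would be costly as one event. The forecaster reasoned that the hydroxyl group on C4 would ease the loss of N1. It pictured N1 reaching C5 while still partly attached to C4. C2 would have to swing in toward C4, and that motion should come last. So C5-N1 should change before C4-C2.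

B: Where should the transition state sit, and what of the way down?

A: The transition state should be late because the ring bond would close late. The descent should run in two stages: first N1 would land on C5, then the ring would close.

B: Fix the terms, then follow N1.

A: Unless something else is named, an energy here is an electronic energy at B3LYP-D3(BJ)/def2-SVP in the gas phase, and a barrier is counted from the minimum at the reactant end of the path. The bond orders are of Wiberg's kind, in the IAO basis. For N1 and its two carbons, 2% into the stretch of the path in which the bonds change, the electronic energy at B3LYP-D3(BJ)/def2-SVP in the gas phase stands at 25.3 kcal/mol above the minimum at the reactant end of the path; C4-C2 is 2.51 Å long (bond order 0.01), C5-N1 is 2.22 Å long (0.03), C4-N1 is 1.73 Å long (0.83).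

B: Where does the transition state lie?

A: The transition state comes at 42% of the stretch of the path in which the bonds change. The blind forecast that the transition state would be late does not hold: judged by how far the bond changes have come at the transition state, 46% on average (under 40% early, over 60% late), the transition state is central; the per cent of the stretch says where it lies on the way, which is another measure.

B: How high is that saddle point?

A: The calculation gives a barrier of 77.0 kcal/mol in electronic energy above the minimum at the reactant end of the path at ωB97M-V/def2-TZVP//B3LYP-D3(BJ)/def2-SVP in the gas phase. Beside it stands a barrier of 74.0 kcal/mol in electronic energy above the minimum at the reactant end of the path at B3LYP-D3(BJ)/def2-SVP in the gas phase. The blind forecast of 62.0 kcal/mol for the barrier in electronic energy above the minimum at the reactant end of the path at B3LYP-D3(BJ)/def2-SVP in the gas phase lies 12.0 kcal/mol under the calculated value.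

B: Do the bonds change together or one after the other?

A: The blind forecast that C5-N1 would change before C4-C2 along the path holds: along the path C5-N1 changes before C4-C2. Along the path C4-C2 lags behind C4-N1.

B: How many stages does the path have?

A: The blind forecast that the path would run in two stages does not hold: the path has a single stage.

B: What of the ring bond C4-C2 at the far end of the stretch?

A: For C4-C2 and the two bonds at N1, 99% into the stretch of the path in which the bonds change, the electronic energy at B3LYP-D3(BJ)/def2-SVP in the gas phase stands at 35.4 kcal/mol above the minimum at the reactant end of the path; C4-C2 is 1.73 Å long (bond order 0.82), C5-N1 is 1.44 Å long (1.01), C4-N1 is 2.61 Å long (0.04). At 99% of that stretch the path is not yet at its end: the energy there lies 22.1 kcal/mol above the minimum at the product end of the path. The step has a reaction energy in electronic energy between the minima at the two ends of the path at B3LYP-D3(BJ)/def2-SVP in the gas phase that comes to 13.3 kcal/mol.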